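The bonds to be made and broken stand in `CC1(C)C[CH:1]([S@:9](C)=[O:7])[CH2:6]1>>C[S:9][OH:7].CC1(C)C[CH:1]=[CH:6]1`: H6-O7 forms, while H6-C6 and C1-S9 break. As drawn, from left to right, this step is a sulfoxide syn elimination.

What is the reactant? It is `C[S@:9](=[O:7])[CH:1]1CC(C)(C)[CH2:6]1`, with a four-membered ring of C1, C6, a quaternary carbon bearing two methyl groups, and a methylene carbon.

What sits at the reacting atoms? C1 bears one hydrogen and the sulfur S9. S9 is drawn as a stereocentre and carries a methyl group and O7, joined to it by a double bond. C6 is a ring neighbour of C1 and of the quaternary carbon, and it bears two hydrogens, H6 among them.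

What comes out? The products are `C[S:9][OH:7]` and `CC1(C)[CH:6]=[CH:1]C1`. O7 now bears the former H6, as a hydroxy group on S9. C6-C1 rises to a double bond, and C1 and C6 each bear one hydrogen.

On geometries from B3LYP-D3(BJ)/def2-SVP throughout: electronic energies in the gas phase, with barriers from the reactant at its lowest located minimum.

This step's barrier is 27.4 kcal/mol at B3LYP/def2-SVP and 28.3 kcal/mol at B3LYP-D3(BJ)/def2-SVP: it moves by +0.9 kcal/mol. The moves of 121 steps computed alike in its class have the median +1.0 kcal/mol; the middle eight tenths reach from +0.1 kcal/mol to +2.1 kcal/mol: this step lies inside that span. The class's median move, +1.0 kcal/mol, is smaller than the allowance, so it is the allowance that counts; take what B3LYP/def2-SVP gives for the barrier of a next step computed alike, add the class's median, and the result estimates the B3LYP-D3(BJ)/def2-SVP barrier within an allowance of 1.1 kcal/mol: in eight of ten cases or more a counted step stayed within the allowance. If nothing is added, this step's barrier at B3LYP/def2-SVP is 0.9 kcal/mol off the one at B3LYP-D3(BJ)/def2-SVP; the class's median added gives a sum of 28.4 kcal/mol, 0.1 kcal/mol away: within the allowance. This step is not among the 121 steps counted. The def2-SVP basis is too small for the bonds of oxidised sulfur. B3LYP-D3(BJ)/def2-SVP puts this step's barrier too low: on the same geometries ωB97M-V/def2-TZVP gives 40.9 kcal/mol.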